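What could the forecaster see? It saw the structures of the two molecules and the bonds that change; it saw no number of the calculation. Barrier, distances and the look of the transition state were left for it to estimate.

The step as drawn is `Br[C:3]([CH:5]=[CH2:9])=[CH2:7].c1cc(C[CH:4]=[O:6])ccn1>>Br[C:3]1=[CH:5][CH2:9][O:6][C@H:4](Cc2ccncc2)[CH2:7]1`. The step drawn here, read from left to right, is a hetero-Diels-Alder reaction of a diene with a heterodienophile. Partner A is `[CH2:9]=[CH:5][C:3](=[CH2:7])Br`, which bears C3, C5, C7 and C9, and partner B is `[O:6]=[CH:4]Cc1ccncc1`, which bears C4 and O6. What has to be read off first is which atoms meet. C7, the methylene end attached to the bromine-bearing C3, meets the carbonyl carbon C4, and C9, the other methylene end, meets O6. Two bonds form, C7-C4 and C9-O6, and a six-membered ring closes, with C3, C5, C9, O6, C4 and C7 in it. In the drawn product the bromine remains on C3, C3-C5 is the ring's double bond, and the pyridylmethyl group stands on C4.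

What would a reader of the drawing make of the barrier? The forecaster reasoned that an uncatalysed addition of an unactivated aldehyde to a simple diene would have no strong donor-acceptor match. It expected little help from the bromine, and it judged the pyridylmethyl arm too remote to count. The forecaster reasoned from these points to an estimate of the barrier.

What of the distances at the saddle point? The forecaster expected the two new bonds to form unevenly. It thought the carbonyl carbon the site most eager for a new bond, and it reasoned that the oxygen end would be the poorer electrophile. The carbon-oxygen bond should complete later as electron density moved from diene to carbonyl, and the carbon-carbon bond should be the shorter of the two at the saddle point. And the look of the transition state? The forecaster pictured it roughly midway along the path.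

How high is the climb, and counted from where? Unless something else is named, barriers are counted from the separated molecules and given in electronic energy, in the gas phase, at ωB97M-V/def2-TZVP//B3LYP-D3(BJ)/def2-SVP. For this step the calculation arrives at a barrier that comes to 23.1 kcal/mol in electronic energy above the separated molecules at ωB97M-V/def2-TZVP//B3LYP-D3(BJ)/def2-SVP in the gas phase. The blind forecast of 29.0 kcal/mol for the barrier in electronic energy above the separated molecules at ωB97M-V/def2-TZVP//B3LYP-D3(BJ)/def2-SVP in the gas phase was 5.9 kcal/mol too high. Does anything interrupt the climb? The path has a single stage. The step as a whole comes with a reaction energy that comes to -30.4 kcal/mol in electronic energy between the separate, relaxed molecules of the two sides at ωB97M-V/def2-TZVP//B3LYP-D3(BJ)/def2-SVP in the gas phase.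

Now the geometry of the saddle point, where the reacting atoms form a ring of six atoms and the shape is exo. The carbon-carbon contact comes first: the optimised structure has C7-C4 measuring 2.03 Å at the transition state. The forecast of 2.10 Å for C7-C4 was 0.07 Å too long, which counts as a hit. Then the contact to oxygen, with C9-O6 measuring 2.07 Å in the same structure. The forecast of 2.25 Å for C9-O6 was 0.18 Å too long. What do these distances stand against in the finished ring? The path ends with C7-C4 measuring 1.53 Å at the product end of the path and C9-O6 measuring 1.41 Å.

A distance alone leaves open how much bond is there, and a second measure has to be defined. Here the bond orders are of Wiberg's kind, in the IAO basis and the charges are IAO charges, at B3LYP-D3(BJ)/def2-SVP. Across the forming bonds, the calculation has a bond order of 0.47 for C7-C4 at the transition state and a bond order of 0.33 for C9-O6. What of the bonds already present in the reactants? On the diene side the saddle point has a bond order of 1.40 for C7-C3 at the transition state, a bond order of 1.38 for C3-C5 and a bond order of 1.49 for C5-C9. At the carbonyl group the same structure has a bond order of 1.45 for C4-O6.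

How far has each forming bond come? C7-C4 has made 49% of its change in bond order, and C9-O6 has made 34% of its change in bond order. On average the two forming bonds stand at 41% of their change in bond order. The remaining question is the look of the transition state: the blind forecast that the transition state would be central holds: the saddle point is central.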